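Student: How do I judge how high the barrier is, and where the saddle point sits, when a formyl aziridine falls apart into three small molecules?

Let us set the problem down properly. The reaction is `C1[N:9]([CH:1]=[O:2])[CH2:7]1>>[H][H].C1[N:9]=[CH:7]1.[O+:2]#[C-:1]`. How high is the barrier above the reactant, and where between the two sides does the saddle point sit? The data set of Grambow, Pattanaik and Green reports no path followed down from this saddle point; it checked that the motion of the imaginary mode fits the bonds that change. The saddle point and the energies at B97-D3/def2-mSVP are the set's: electronic energies in the gas phase, each side as the set optimised it, the molecules of a side together as one complex. Ours, at B3LYP-D3(BJ)/def2-SVP on the set's geometries, are the bond orders (Wiberg, IAO basis), the IAO charges and any energy named at that level.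

Begin with the drawn structures. In the reactant `[O:2]=[CH:1][N:9]1C[CH2:7]1` the formyl carbon C1 carries H1, the oxygen O2 and the ring nitrogen N9, and the ring carbon C7 next to N9 carries H7. In the products there are dihydrogen, carbon monoxide and a three-membered ring with a carbon-nitrogen double bond. So C1-H1 breaks, C7-H7 breaks, C1-N9 breaks, and H1-H7 forms. The reacting atoms C1, H1, H7, C7 and N9 close a ring of five atoms at the saddle point.

From the structures one would expect a demanding step. The forecaster reasoned that three bonds are given up for one new bond, and it reasoned that the unsaturated small ring should be a poor thing to make. The forecaster thought that carbon monoxide and dihydrogen would pay some of this back. On the two bonds to hydrogen, the forecaster expected the formyl one to be stretched less than the ring one, because it pictured the carbon monoxide fragment as nearly made while the ring carbon would keep its hydrogen; this reasoning is mistaken, since that picture would stretch the formyl one more, not less.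

Now the energies. The calculation finds a 75.3 kcal/mol barrier above the reactant. On the height: the blind forecast of 78.0 kcal/mol for the barrier came out 2.7 kcal/mol too high. The step has a reaction energy of 52.5 kcal/mol, and the way back has a reverse barrier above the products' complex that comes to 22.8 kcal/mol.

Next, where does the saddle point sit? On average the four forming and breaking bonds stand at 66% of their change in bond order at the transition state, and the transition state is late. The optimised saddle point has 0.86 Å for H1-H7 and 1.71 Å for C1-H1 and 1.62 Å for C7-H7 and 1.89 Å for C1-N9 at the transition state. For the formyl hydrogen, the forecast of 1.40 Å for C1-H1 came out 0.31 Å too short. The forecast of 1.45 Å for C7-H7 came out 0.17 Å too short. The guess that the formyl C-H bond would be stretched less than the ring one did not hold.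

The answer: a barrier of 75.3 kcal/mol above the reactant at B97-D3/def2-mSVP; a late transition state.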